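Nothing here is taken on trust, and the drawings come to the stand ahead of any calculation: `C[C@:7]12[C@H]([CH2:12][O:8]1)[CH2:4]2>>C[C:7]1=[O+:8][CH-:12][C@@H]1[CH3:4]` is the first reaction and `CO[C@@H]1[C@@H:3]2[CH2:5][CH2:11][C@H:6]12>>COC([CH:3]=[CH2:5])[CH:6]=[CH2:11]` is the second reaction. Each left side has two rings that share a bond, and each right side has lost at least one of them.

Start with the first reaction and check it atom by atom. Its reactant has a three-membered ring of carbons, fused along one shared bond to a four-membered ring that contains oxygen. C7 stands at one end of the shared bond: it carries a methyl group and is also bonded to O8 and to C4. The other end of the shared bond is an unlabelled ring carbon with one hydrogen, and that carbon is also bonded to C12 and to C4. C12 is a methylene carbon in the four-membered ring, joined to O8, and C4 is the methylene carbon of the three-membered ring.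

Now hold the right side against the left and demand a reason in the drawing for each change. C4 appears there in a methyl group on the unlabelled ring carbon, and its link to C7 has gone: C7-C4 breaks, and the three-membered ring opens. H12 starts on C12 and finishes on C4: C12-H12 breaks and C4-H12 forms, in the same step. That makes two bonds that break and one that forms. C7-O8 rises to a double bond, and the right side carries a formal plus charge on O8 and a formal minus charge on C12. The four-membered ring remains, with C7, O8, C12 and the unlabelled carbon in it. What stands at the end that was absent at the start is a carbon-oxygen double bond, a pair of formal charges and a new methyl group on the ring.

All barriers here stand at ωB97M-V/def2-TZVP on geometries from B3LYP-D3(BJ)/def2-SVP in the gas phase; each barrier is counted from the minimum at the reactant end of the path. Temperature 298.15 K; zero-point and thermal terms from a frequency calculation at B3LYP-D3(BJ)/def2-SVP. The first reaction's barrier in kcal/mol: electronic energy 85.8; with zero-point energy 81.0; enthalpy 81.2; free energy (harmonic, 1 atm) 80.7; free energy (low modes after Grimme, 1 M) 80.7.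

The second reaction starts from a pair of rings made of carbon alone, with a methoxy group attached. Here too a three-membered ring shares one bond with a four-membered ring. C3, C5, C11 and C6 make up the four-membered ring, and C6-C3 is the shared bond. The third atom of the three-membered ring is an unlabelled carbon that bears one hydrogen and the methoxy group. C3 and C6 bear one hydrogen each, and C5 and C11 are methylene carbons.

The same test goes to this drawing, bond by bond. C6-C3 breaks, and C11-C5 breaks. The one break at C6-C3 opens both rings, and the second break cuts the four-membered ring across. C6-C11 rises to a double bond, and C5-C3 rises to a double bond. The unlabelled carbon stays bonded to C3 and to C6, and every hydrogen stays on its carbon. A careful check of the right side finds that each pair of atoms bonded there was already bonded on the left. New at the end are two carbon-carbon double bonds, one on each arm of the carbon with the methoxy group.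

For the second reaction, in kcal/mol: 82.8 in electronic energy, 79.6 with zero-point energy, 79.9 as an enthalpy, 79.3 as a free energy (harmonic, 1 atm), 79.3 as a free energy (low modes after Grimme, 1 M).

With the two sets of fused rings laid side by side, in the first reaction a hydrogen is among the atoms whose bonds form or break, in the second reaction none is; both start from one molecule and end as one; the two are paired because their electronic barriers lie within 5.0 kcal/mol, their heavy atoms within three, they share no molecule and are not of one class. Both reactants carry a three-membered ring fused to a four-membered ring along one shared bond. In the oxygen-containing reactant the hydrogens sit on the methyl group, on C12, on C4 and on the unlabelled ring carbon. In the methoxy reactant they sit on the methoxy group, on C3, C5, C6 and C11, and on the unlabelled carbon. The oxygen of the first reaction is a ring atom, and the oxygen of the second reaction stands outside the rings in its methoxy group. The product of the first reaction keeps a four-membered ring and bears two formal charges. The product of the second reaction is an open chain with the methoxy group on the carbon between its two double bonds.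

A move of the standard state from 1 atm to 1 M changes neither free-energy barrier: one species goes in and one saddle point comes out in each reaction. The low modes' treatment after Grimme moves the first reaction's barrier by 0.0 and the second's by 0.0 kcal/mol in the last step, apart from the standard state.

In electronic energy the first reaction's barrier is the higher by 3.0 kcal/mol, in free energy (low modes after Grimme, 1 M) by 1.4 kcal/mol: the gap has shrunk by 1.6 kcal/mol. Step by step, the first reaction's barrier less the second's changes by -1.6 with zero-point energy, by -0.1 on the way to enthalpy, by +0.1 on the way to free energy and by 0.0 kcal/mol in the last step; a plus raises the first reaction's barrier against the second's. The largest of the four parts is that of zero-point energy; that step leads in 74 of every 100 pairs of this kind (a hydrogen at the changing bonds in one reaction alone; both from one molecule to one) chosen as this one is, computed alike, in which one step leads at all. Zero-point energy shifts the first reaction's barrier by -4.8 and the second reaction's by -3.2 kcal/mol; the lower of the two steps is the first reaction's.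

C12-H12 sits on the methylene carbon joined to O8 in the four-membered ring of the reactant. The drawings show eight bonds to hydrogen at the start of the first reaction and ten at the start of the second. Above 2,500 cm-1 the first reaction has eight modes in the reactant and seven at the saddle point, the second ten and ten; in both the first count equals the number of bonds to hydrogen atoms; the first reaction has one such mode fewer at its saddle point and one bond to hydrogen that breaks, C12-H12; the second reaction has none fewer and none that breaks. The first reaction's zero-point step has -4.7 from the modes above 2,500 cm-1 and -0.1 kcal/mol from all other modes together, the second's +0.5 and -3.7 kcal/mol: the part of the modes above 2,500 cm-1 is the lower in the first reaction. In this pair, as in 79 of 100 of its kind, the lower zero-point step is that of the reaction with a hydrogen among the atoms whose bonds form or break; here every pair of the kind is counted, whichever step leads, and only the two zero-point steps are compared. Stretches of bonds to hydrogen make up the modes above 2,500 cm-1; the first reaction's saddle point has one such stretch fewer than the reactant, that of the bond to hydrogen that breaks, and that stretch's zero-point energy comes off the barrier; all other modes together close again 3.6 kcal/mol of the gap of 5.2 kcal/mol that the modes above 2,500 cm-1 put between the two zero-point steps.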